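`Fc1c(F)c(F)c([C:5]2=[CH:3][CH2:6]C[CH2:4]2)c(F)c1F`

C5 carries the pentafluorophenyl ring in `Fc1c(F)c(F)c([C:5]2=[CH:3][CH2:6]C[CH2:4]2)c(F)c1F>>Fc1c(F)c(F)c([C:5]2=[CH:4]C[CH:6]=[CH:3]2)c(F)c1F.[H][H]`, and it shares a double bond with C3 inside a five-membered ring. C6 stands next to C3 and holds H6. C4 stands next to C5 and holds H4. A methylene carbon links C6 to C4.

As drawn, from left to right, this step is a loss of dihydrogen from a five-membered ring (a 1,4-elimination across the ring).

H6-C6 breaks, C4-H4 breaks and H6-H4 forms. C6-C3 rises to a double bond, C5-C4 rises to a double bond, and C3-C5 drops to a single bond.

How high should the climb be, and where should it end? The forecaster reasoned that two strong carbon-hydrogen bonds would be largely broken at the saddle point. It thought that the forming H6-H4 bond would give only partial compensation. It reasoned that the departing hydrogens would have to approach each other closely across the ring. The forecaster expected the reaction to be uphill, since the new carbon-carbon pi bond and the hydrogen-hydrogen bond should fall short of the two carbon-hydrogen bonds lost.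

What, then, does the climb come to? What follows is electronic energy at ωB97M-V/def2-TZVP on geometries from B3LYP-D3(BJ)/def2-SVP in the gas phase wherever nothing else is named, with each barrier counted from the reactant at its lowest located minimum. The calculation arrives at a barrier in electronic energy above the reactant at its lowest located minimum at ωB97M-V/def2-TZVP//B3LYP-D3(BJ)/def2-SVP in the gas phase that comes to 64.6 kcal/mol. The blind forecast of 69.0 kcal/mol for the barrier in electronic energy above the reactant at its lowest located minimum at ωB97M-V/def2-TZVP//B3LYP-D3(BJ)/def2-SVP in the gas phase came out 4.4 kcal/mol too high.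

What do the motions of the nuclei change? Zero-point energy is the vibrational energy that a molecule keeps even at its lowest level. Including it leaves a barrier in electronic energy with zero-point energy above the reactant at its lowest located minimum at ωB97M-V/def2-TZVP//B3LYP-D3(BJ)/def2-SVP in the gas phase that comes to 59.6 kcal/mol. Going from electronic energy to electronic energy with zero-point energy at B3LYP-D3(BJ)/def2-SVP in the gas phase lowers the barrier, counted from the reactant at its lowest located minimum, by 5.0 kcal/mol.

Next stands a barrier in enthalpy above the reactant at its lowest located minimum at ωB97M-V/def2-TZVP//B3LYP-D3(BJ)/def2-SVP in the gas phase that comes to 59.2 kcal/mol. One step on comes a barrier in free energy (harmonic, 1 atm) above the reactant at its lowest located minimum at ωB97M-V/def2-TZVP//B3LYP-D3(BJ)/def2-SVP in the gas phase that comes to 60.0 kcal/mol. The low modes have their own treatment, and it yields a barrier in free energy (low modes after Grimme, 1 atm) above the reactant at its lowest located minimum at ωB97M-V/def2-TZVP//B3LYP-D3(BJ)/def2-SVP in the gas phase that comes to 59.9 kcal/mol.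

The standard state is the last thing to vary. Here the calculation holds a barrier in free energy (harmonic, 1 M) above the reactant at its lowest located minimum at ωB97M-V/def2-TZVP//B3LYP-D3(BJ)/def2-SVP in the gas phase that comes to 60.0 kcal/mol. The low-mode treatment at that standard state gives a barrier in free energy (low modes after Grimme, 1 M) above the reactant at its lowest located minimum at ωB97M-V/def2-TZVP//B3LYP-D3(BJ)/def2-SVP in the gas phase that comes to 59.9 kcal/mol.

From where else can the count begin? A second start gives a barrier in electronic energy above the minimum at the reactant end of the path at ωB97M-V/def2-TZVP//B3LYP-D3(BJ)/def2-SVP in the gas phase that comes to 64.2 kcal/mol.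

Where does the step lead? The computed path ends with a reaction energy in electronic energy between the minima at the two ends of the path at ωB97M-V/def2-TZVP//B3LYP-D3(BJ)/def2-SVP in the gas phase that comes to 31.3 kcal/mol. Beside it stands a reaction energy in electronic energy between the minima at the two ends of the path at B3LYP-D3(BJ)/def2-SVP in the gas phase that comes to 31.1 kcal/mol. The third figure is a reaction energy in electronic energy between the separate, relaxed molecules of the two sides at ωB97M-V/def2-TZVP//B3LYP-D3(BJ)/def2-SVP in the gas phase that comes to 32.9 kcal/mol. The blind forecast of 28.0 kcal/mol for the reaction energy in electronic energy between the separate, relaxed molecules of the two sides at ωB97M-V/def2-TZVP//B3LYP-D3(BJ)/def2-SVP in the gas phase came out 4.9 kcal/mol too low.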